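Let us put on the board what the forecaster could see, and what stayed hidden. Visible were the two drawings, the bonds that change, the method and the medium. Hidden was every number of the calculation.

The starting material is `C[c:9]1o[c:4](N)[c:5](N)[c:2]1C`, a five-membered ring of one oxygen and four carbons. C4 and C9 are the two carbons bonded to the ring oxygen. C4 and C5 each bear an amino group, C9 and C2 each bear a methyl group. The product is `C[C:9]12O[C:4]1(N)[C:5](N)=[C:2]2C`. In it C4-C9 forms, so the oxygen, C4 and C9 make a three-membered ring, and C4, C5, C2 and C9 make a four-membered ring that shares the new edge. In the drawings C4-C5 drops to a single bond, C5-C2 rises to a double bond, and C9-C2 drops to a single bond.

Now the reasoning from the structures alone. The forecaster reasoned that the closure is forbidden in the orbital sense. It reasoned that the cyclic stabilization of the starting ring would be given up, and that two small rings would have to be built at once. The forecaster concluded that each of these factors should push the barrier up. The methyl groups were thought to be spectators, and the amino groups were expected to change the cost only slightly. The forecaster argued that the product should lie uphill, so the transition state should resemble it. It reasoned that the two carbons would have to approach and the ring would have to pucker before the top is reached, so it expected a late transition state with a shortened C4-C9 distance.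

We turn to the calculation, geometry before energy. As for the course of the path, the path has a single stage. The calculation locates a saddle point with a single imaginary frequency of 464i cm-1. There it gives C4-C9 at 1.93 Å at the transition state, and at the end of the journey it gives C4-C9 at 1.46 Å at the product end of the path. A word on terms: by bond order is meant the Wiberg bond order in the IAO basis, by charge the IAO charge, at B3LYP-D3(BJ)/def2-SVP. The calculation gives C4-C9 with a bond order of 0.42 at the transition state, and C4-C9 has covered 40% of the way to its product bond order. Around the four-membered ring it gives C4-C5 with a bond order of 0.94, C5-C2 with a bond order of 1.71 and C9-C2 with a bond order of 0.98. For the charges on the two carbons that join, the calculation starts with 0.27 e on C4 at the reactant end of the path and 0.13 e on C9. At the saddle point it gives 0.39 e on C4 at the transition state and -0.09 e on C9.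

How high is the top? A convention for the energies: unless something else is named, an energy here is an electronic energy at M06-2X/def2-TZVP on geometries from B3LYP-D3(BJ)/def2-SVP in the gas phase, and a barrier is counted from the minimum at the reactant end of the path. According to the calculation, on this one geometry the barrier in electronic energy above the minimum at the reactant end of the path in the gas phase comes to 88.1 kcal/mol at B3LYP-D3(BJ)/def2-SVP, 87.4 kcal/mol at ωB97M-V/def2-TZVP and 88.3 kcal/mol at M06-2X/def2-TZVP. For the two ends of the path the calculation gives a reaction energy of 57.5 kcal/mol in electronic energy between the minima at the two ends of the path at M06-2X/def2-TZVP//B3LYP-D3(BJ)/def2-SVP in the gas phase.

Now we go down the board item by item. On the forming bond: the blind forecast of 1.90 Å for C4-C9 at the transition state came out 0.03 Å too short, which counts as a hit. On the place of the saddle point along the path: the blind forecast that the transition state would be late does not hold: this is a central transition state. On the barrier: the blind forecast of 65.0 kcal/mol for the barrier in electronic energy above the minimum at the reactant end of the path at M06-2X/def2-TZVP//B3LYP-D3(BJ)/def2-SVP in the gas phase came out 23.3 kcal/mol too low.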